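Question: how does this reaction run along its path from the reactant end to the product end, and where on that path does the transition state lie?

Answer: start with the groups on the reacting atoms. In `FC(F)(F)[C:5]#[N+:3][S-:8]` a trifluoromethyl group sits on C5, C5 is triple-bonded to N3, and N3 is bonded to S8. N3 carries the formal positive charge and S8 the formal negative one, so the chain C5, N3, S8 has a carbon at one end and a sulfur at the other. In `COC(=O)[C:9]#[C:7]C(F)(F)F` the carbons of the triple bond are C9 and C7: C9 bears the methyl ester group and C7 bears a second trifluoromethyl group. Neither of these two carbons carries a hydrogen.

The whole step as drawn is `FC(F)(F)[C:5]#[N+:3][S-:8].COC(=O)[C:9]#[C:7]C(F)(F)F>>COC(=O)[c:9]1[c:5](C(F)(F)F)[n:3][s:8][c:7]1C(F)(F)F`. As drawn, from left to right, this step is a 1,3-dipolar cycloaddition of a nitrile sulfide to an alkyne.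

Two bonds form, C5-C9 and S8-C7. The drawing thus joins C9, with its ester group, to C5, and C7, with its trifluoromethyl group, to S8. The product `COC(=O)[c:9]1[c:5](C(F)(F)F)[n:3][s:8][c:7]1C(F)(F)F` is drawn with a five-membered ring. That ring holds C5, N3, S8, C7 and C9. C9 keeps the ester group, and C5 and C7 keep their trifluoromethyl groups, one on each side of C9. C5-N3 and C9-C7, triple bonds in the reactants, are ring bonds in the product.

For the path itself, energies are given in electronic energy at B3LYP-D3(BJ)/def2-SVP in the gas phase, unless something else is named, and a barrier is counted from the complex of the two partners, and the bond orders are of Wiberg's kind, in the IAO basis.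

Where does the transition state lie? In the calculation, the transition state comes at 25% of the stretch of the path in which the bonds change, and judged by how far the bond changes have come, the transition state is early.

What are the distances and bond orders of C5-C9 and S8-C7 at that point of the path? At 25% of the stretch of the path in which the bonds change the electronic energy at B3LYP-D3(BJ)/def2-SVP in the gas phase is 7.5 kcal/mol above the complex of the two partners, with C5-C9 at 2.43 Å (bond order 0.18), S8-C7 at 2.68 Å (0.22).

How high is the barrier? The step has a barrier of 7.5 kcal/mol in electronic energy above the complex of the two partners at B3LYP-D3(BJ)/def2-SVP in the gas phase, and beside it stands a barrier of 7.9 kcal/mol in electronic energy above the complex of the two partners at ωB97M-V/def2-TZVP//B3LYP-D3(BJ)/def2-SVP in the gas phase.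

The path has a single stage.

Where do C5-C9 and S8-C7 stand on the far side of the transition state? At 74% of the stretch of the path in which the bonds change the electronic energy at B3LYP-D3(BJ)/def2-SVP in the gas phase is 33.2 kcal/mol below the complex of the two partners, with C5-C9 at 1.66 Å (bond order 0.97), S8-C7 at 2.16 Å (0.87).

At 74% of that stretch the path is not yet at its end: the energy there lies 52.5 kcal/mol above the minimum at the product end of the path. The calculation finds a reaction energy in electronic energy between the minima at the two ends of the path at B3LYP-D3(BJ)/def2-SVP in the gas phase that comes to -85.7 kcal/mol. B3LYP-D3(BJ)/def2-SVP puts this step's reaction energy too high: on the same geometries ωB97M-V/def2-TZVP gives -96.6 kcal/mol.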